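The step starts from this drawing: `O=[C:6]=[CH:8]/[CH:9]=[CH:1]\[CH:4]=[CH:2]\C1CCCC1>>O=[C:6]1[CH:8]=[CH:9][CH:1]=[CH:4][C@H:2]1C1CCCC1`. The step drawn here, read from left to right, is a six-electron ring closure of a dienylketene to a cyclohexa-2,4-dienone.

The one group on the chain other than hydrogen is a cyclopentyl group, and it sits on C2, which also carries one hydrogen. Across the C4-C2 double bond, the cyclopentyl group is drawn trans to C1. At the other end of the chain stands C6, the ketene carbon, with a double bond to oxygen, a double bond to C8 and no hydrogen. The C9-C1 double bond is drawn cis, with C8 and C4 on the same side of it. The chain runs C6, C8, C9, C1, C4, C2, and C6-C2 forms between its two ends, closing a six-membered ring. C6-C8 drops to a single bond, C9-C1 drops to a single bond and C4-C2 drops to a single bond. C8-C9 rises to a double bond, and C1-C4 rises to a double bond. In the product, C6 is a ring ketone carbon bonded to C8 and C2. C2 has four single bonds, to C6, C4, hydrogen and the cyclopentyl group, and is drawn as a stereocentre.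

Barriers are heights above the minimum at the reactant end of the path; nothing was optimised in a solvent model: the gas-phase geometries are kept, and the energy in such a model is computed on them as they are; every barrier here is an electronic energy at B3LYP-D3(BJ)/def2-SVP. This step's barrier is 5.4 kcal/mol in the gas phase and 5.2 kcal/mol in a conductor-like polarizable continuum model of acetonitrile, a shift of -0.2 kcal/mol with the change of medium. Looking at all 67 counted steps of this class, the shift of the barrier has -0.4 kcal/mol as its median and -0.5 kcal/mol to -0.1 kcal/mol as the span of eight in ten; this step is one of the counted; it lies within that span. Turning to a further step of this class, the class's rule gives that step's barrier in the conductor-like model of acetonitrile as the one in the gas phase less 0.4 kcal/mol; the margin on that is 0.3 kcal/mol (so far does the span reach from its median); such a margin leaves the continuum model's own error aside; with 0.3 kcal/mol of margin on 0.4 kcal/mol, eight cases of ten share the sign of the shift, while its size runs from -0.5 kcal/mol to -0.1 kcal/mol. With this step's own numbers the rule reads 5.4 kcal/mol less 0.4 kcal/mol, or 5.0 kcal/mol, and the calculation in the conductor-like model of acetonitrile has 5.2 kcal/mol; the two lie 0.2 kcal/mol apart, inside the margin; the barrier in the gas phase, left as it is, lies just as far from the value computed in the conductor-like model of acetonitrile, 0.2 kcal/mol.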